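As drawn, the two substrates `[CH:2]#[C:9][C@@H:3](O)[CH2:6][C:1]#[N:4]` and `[CH:2]#[C:9][C@@H:3](C)[CH2:6][C:1]#[N:4]` carry the same skeleton: a stereogenic carbon, C3, bearing an ethynyl group through C9, a cyanomethyl arm through C6, and one further group. That further group is hydroxy in one member and methyl in the other, and nothing else is changed. In the step `O[C@H:3]([C:9]#[CH:2])[CH2:6][C:1]#[N:4]>>O[CH:3]=[C:9]=[CH:2][N:4]=[C:1]=[CH2:6]` the bond N4-C2 forms and the bond C3-C6 breaks, within a ring of six reacting atoms. The varied group therefore sits directly on an atom that gives up a bond.

From the structures alone, the forecaster reasoned that C3 would be building up p character as its sigma bond is given up. It thought that an oxygen lone pair should support such a carbon more strongly than a methyl group could. The forecaster argued that a contact of the hydroxyl hydrogen with the nitrile nitrogen might steady the reactant, but it thought that this would cost little. The hydroxy member was accordingly expected to have the lower barrier.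

A convention comes before any energy: unless something else is named, an energy here is an electronic energy at ωB97M-V/def2-TZVP on geometries from B3LYP-D3(BJ)/def2-SVP in the gas phase, and a barrier is counted from the minimum at the reactant end of the path. According to the calculation, the barrier in electronic energy above the minimum at the reactant end of the path at ωB97M-V/def2-TZVP//B3LYP-D3(BJ)/def2-SVP in the gas phase of the hydroxy member lies 2.9 kcal/mol below that of the methyl member. On the direction, the blind forecast that the hydroxy member would have the lower barrier holds: the barrier in electronic energy above the minimum at the reactant end of the path at ωB97M-V/def2-TZVP//B3LYP-D3(BJ)/def2-SVP in the gas phase for the hydroxy member, 52.1 kcal/mol, is lower than that for the methyl member, 55.0 kcal/mol. On the size of the gap, the blind forecast of 2.0 kcal/mol for the gap by which the hydroxy member would lie below the other, both barriers taken in electronic energy above the minimum at the reactant end of the path at ωB97M-V/def2-TZVP//B3LYP-D3(BJ)/def2-SVP in the gas phase, came out 0.9 kcal/mol too small, which counts as a hit.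

The two transition states can now be set side by side. The group stands on C3. C3-C6 is the bond to ask about at the outset, and the calculation finds that C3-C6 at the transition state of the hydroxy member, 2.20 Å, is longer than that bond at the transition state of the methyl member, 2.15 Å. Across the ring, N4-C2 at the transition state of the hydroxy member, 1.87 Å, is longer than that bond at the transition state of the methyl member, 1.80 Å. For what concerns progress and charge, by bond order is meant the Wiberg bond order in the IAO basis, by charge the IAO charge, at B3LYP-D3(BJ)/def2-SVP. The calculation indicates that at the transition state of the methyl member, C3-C6 and N4-C2 are about equally far along, and that the transition state is central in both members.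

The charges on the reacting atoms come next, beginning at the substituted carbon, where the calculation finds that the charge on C3 at the transition state of the hydroxy member, 0.11 e, is more positive than that at the transition state of the methyl member, -0.08 e. At its departing partner, the charge on C6 at the transition state of the methyl member, -0.34 e, is more positive than that at the transition state of the hydroxy member, -0.37 e. At the two ends of the new bond, the calculation gives that the charge on N4 at the transition state of the methyl member, -0.22 e, is more positive than that at the transition state of the hydroxy member, -0.25 e, and that the charge on C2 at the transition state of the hydroxy member, -0.09 e, is more positive than that at the transition state of the methyl member, -0.12 e.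

As to where the step ends, the calculation finds that the reaction energy in electronic energy between the minima at the two ends of the path at ωB97M-V/def2-TZVP//B3LYP-D3(BJ)/def2-SVP in the gas phase for the hydroxy member, 25.5 kcal/mol, is lower than that for the methyl member, 26.9 kcal/mol.

Which distance at the transition state goes with the barrier in this pair?

In this pair the lower barrier in electronic energy above the minimum at the reactant end of the path at ωB97M-V/def2-TZVP//B3LYP-D3(BJ)/def2-SVP in the gas phase goes with the longer N4-C2 distance at the transition state.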